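`C[C:1](=[O:4])[C:5](C1OCCO1)=[C:2]=[O:10].[CH2:8]=[O:6]>>C[C:1]1=[C:5](C2OCCO2)[C:2](=[O:10])[O:6][CH2:8][O:4]1`

`C[C:1](=[O:4])[C:5](C(F)(F)F)=[C:2]=[O:10].[CH2:8]=[O:6]>>C[C:1]1=[C:5](C(F)(F)F)[C:2](=[O:10])[O:6][CH2:8][O:4]1`

The two reactions shown share their class: either one, taken from left to right as drawn, is a [4+2] cycloaddition of an alpha-oxoketene with a carbonyl compound to a 1,3-dioxin-4-one.

The 1,3-dioxolan-2-yl member bears a 1,3-dioxolan-2-yl group on C5 where the trifluoromethyl member bears a trifluoromethyl group, and this is the one change between the two reactions. On the left-hand side of each reaction stand two molecules. One is an alpha-oxoketene: C1 carries a methyl group and a double bond to O4 and is joined by a single bond to C5, and C5 is doubly bonded to C2, which is doubly bonded to O10. The other is formaldehyde, with its double bond between C8 and O6. On the right-hand side stands one molecule, a six-membered ring made up of C1, C5, C2, O6, C8 and O4, with O10 as a carbonyl oxygen on C2. Two bonds are new on that side: O4-C8 and C2-O6. O4-C1, C5-C2 and C8-O6 each drops to a single bond, and C1-C5 rises to a double bond. The changed group stands on C5 on both sides. C5 is itself an atom whose bonds change, and it lies next to C2, one end of the new C2-O6 bond.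

Neither the kind of energy nor the level changes: each number is an electronic reaction energy at B3LYP-D3(BJ)/def2-SVP; both reaction energies are defined alike: the difference between the separate, relaxed molecules of the two sides, with the left-hand side subtracted; reactants and products keep their gas-phase structures, and the solvent model is applied to these in a single-point calculation; lower means further towards the negative; at 1.0 kcal/mol or less apart, two reaction energies are too close to call. For the reaction energy in the gas phase the calculation returns -37.0 kcal/mol for the 1,3-dioxolan-2-yl member and -36.0 kcal/mol for the trifluoromethyl member: a difference of 1.0 kcal/mol, too close to call. The 1,3-dioxolan-2-yl member's reaction energy in a conductor-like polarizable continuum model of acetonitrile amounts to -36.0 kcal/mol, the trifluoromethyl member's to -37.3 kcal/mol; the two differ by 1.3 kcal/mol, with the trifluoromethyl member the lower. The difference, the trifluoromethyl member's reaction energy less the 1,3-dioxolan-2-yl member's, is itself a reaction energy: that of a formal exchange, the trifluoromethyl member's reaction run forwards and the 1,3-dioxolan-2-yl member's run backwards. As the medium changes, the 1,3-dioxolan-2-yl member's reaction energy shifts by +1.0 kcal/mol, the trifluoromethyl member's by -1.3 kcal/mol; that takes the difference from +1.0 kcal/mol to -1.3 kcal/mol: a change of 2.3 kcal/mol. In this class, where 824 pairs of 468 reactions are counted, the median shift of a reaction energy is 1.7 kcal/mol in size, the median change of a difference 0.5 kcal/mol; eight in ten differences change by 1.1 kcal/mol or less; a lower member is named in the gas phase in 551 pairs; in the conductor-like model of acetonitrile that member stays lower in 502, gives way in 1, and the call is too close in 48; the pairs counted for the class include this pair. If a further pair from the class is to be judged, estimate the difference in the conductor-like model of acetonitrile by the one in the gas phase; eight times out of ten the two lie within 1.1 kcal/mol; the lower member stays the lower in 502 of 551 pairs that can be ranked; one reaction energy alone shifts by 1.7 kcal/mol in the median, at least double the 0.5 kcal/mol of a difference; the 1.1 kcal/mol reflects how the differences scatter, not how accurate the continuum model is. Held against that rule, this pair's difference changes by 2.3 kcal/mol, outside the rule's 1.1 kcal/mol; and a ranking is possible in the conductor-like model of acetonitrile (the trifluoromethyl member lower) but not in the gas phase.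

How often such an estimate holds was counted on some computed cases of the class; for further cases it may hold less often.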